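Groups on and next to the reacting atoms, read off the drawing: `CCC(=O)c1cn[c:9]([N:7]=[N+:4]=[N-:8])[n:1]c1>>CCC(=O)c1cn[c:9]2[n:7][n:4][n:8][n:1]2c1`. C9 is a ring carbon of a pyrimidine, and it carries the azide group through N7; the chain runs N7, N4, N8, with the formal plus charge on N4 and the formal minus charge on N8. C9 has a ring nitrogen on each side: N1 on one, an unlabelled one on the other. N1 bears no substituent. Its two neighbours are C9 and a ring carbon with one hydrogen. The next ring carbon along holds the propanoyl group, so that group sits across the ring from C9 and two ring bonds from N1, with its carbonyl carbon attached directly to the ring. Apart from the azide and propanoyl groups, the ring carries only hydrogens.

As drawn, from left to right, this step is an azide-tetrazole ring closure.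

Note to self on what actually changes. One molecule goes in, one comes out, and the two are isomers. The end of the azide chain and a ring nitrogen get joined: N1-N8 forms, and that is the one new bond of the step. No bond is drawn as breaking. Walk round from C9 through N7, N4 and N8 to N1 and back to C9: five atoms, so the product has a five-membered ring with four nitrogens in it. This ring is fused to the six-membered ring of the pyrimidine, and the two rings share C9 and N1. C9-N7, a single bond in the azide as drawn, gains double-bond character. N4-N8 is drawn double in the azide and becomes a bond of the new ring. The formal charges on N4 and N8 are gone, and the product is drawn with none. The unlabelled ring nitrogen next to C9 stays out of the new ring, and the propanoyl group is drawn the same on both sides.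

How far a bond has come means the share that it has made of its change in Wiberg bond order between the path's two ends; energies are electronic, at B3LYP-D3(BJ)/def2-SVP, in the gas phase, counted from the minimum at the reactant end of the path.

This step's barrier is 24.6 kcal/mol and its reaction energy +7.0 kcal/mol.

The saddle point in numbers: N1-N8 1.94 Å (bond order 0.47).

At the saddle point the forming bond has come 39% of its way; its class, 382 steps computed alike, has a median of 36%, with eight of ten from 23% to 39%: this step lies at the upper edge of that span, within a point of its end.

Of these steps the half with a reaction energy of +0.9 kcal/mol or under has its saddle points at a median of 25%, the other half at 38%: in this class the bonds have come less far at the saddle points of the steps with the lower reaction energies; this step is of the half with the higher reaction energies.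

Beside two other classes computed alike, from the most downhill on, each with its median reaction energy and the median of how far the bonds have come at its saddle points: a 1,3-dipolar cycloaddition of a nitrile sulfide to an alkyne, 205 steps: -75.4 kcal/mol, 18%; a 1,3-dipolar cycloaddition of a sulfine (a thiocarbonyl oxide) to an alkene, 299 steps: -30.6 kcal/mol, 37%; this step's class, 382 steps: +0.9 kcal/mol, 36%.

In this step's class the bonds have come within 13 points of the class's median in eight of ten or more of the steps: so much to allow for on a next step of the class; less far the lower that next step's reaction energy. At the more reliable ωB97M-V/def2-TZVP the median reaction energy for this step's class would be about -5 kcal/mol in place of +0.9 kcal/mol, so over half of the steps counted for it are downhill, not uphill. At ωB97M-V/def2-TZVP the median reaction energy for the 1,3-dipolar cycloaddition of a nitrile sulfide to an alkyne would be about -83 kcal/mol in place of -75.4 kcal/mol. At ωB97M-V/def2-TZVP the median reaction energy for the 1,3-dipolar cycloaddition of a sulfine to an alkene would be about -27 kcal/mol in place of -30.6 kcal/mol.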